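Start with the bonds you have to make and break in `C[N+:3](=[CH2:5])[N-:8]C(=O)c1ccccc1.C[C:7]#[CH:9]>>C[N:3]1[CH2:5][C:7](C)=[CH:9][N:8]1C(=O)c1ccccc1`: C5-C7 forms, N8-C9 forms, and as drawn no bond breaks outright. Two bonds keep their atoms and change what they are. C5-N3 drops to a single bond. C7-C9 is a triple bond in the alkyne and a double bond in the ring.

Now read the partners, and take your time over the labels. In `[CH2:5]=[N+:3](C)[N-:8]C(=O)c1ccccc1` you have a chain of three atoms, N8, N3 and C5. N3 carries a methyl group and the formal plus charge. N8 carries the benzoyl group and the formal minus charge. C5 is a methylene end. In `[CH:9]#[C:7]C` the carbon C7 bears the methyl group, and C9 is the terminal carbon with its hydrogen.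

Each end of the chain takes one alkyne carbon: C5 goes to C7, and N8 goes to C9. Count the atoms in `C[C:7]1=[CH:9][N:8](C(=O)c2ccccc2)[N:3](C)[CH2:5]1` and you find a five-membered ring. N3 and N8 stand side by side in that ring, each with its own group, and in the product as drawn both are neutral.

As drawn, from left to right, this step is a 1,3-dipolar cycloaddition of an azomethine imine to an alkyne.

You will need two conventions for the numbers that come next. What follows is electronic energy at B3LYP-D3(BJ)/def2-SVP in the gas phase wherever nothing else is named, with each barrier counted from the complex of the two partners. The bond orders are of Wiberg's kind, in the IAO basis.

How far apart are C5 and C7, and N8 and C9, at the opening point of the path that you should look at? At 2% of the stretch of the path in which the bonds change the electronic energy at B3LYP-D3(BJ)/def2-SVP in the gas phase is 6.4 kcal/mol above the complex of the two partners, with C5-C7 at 2.67 Å (bond order 0.07), N8-C9 at 2.56 Å (0.07).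

Where does the transition state lie? The transition state lies at 33% of the stretch of the path in which the bonds change.

How high is that saddle point? The calculation gives a barrier of 12.0 kcal/mol in electronic energy above the complex of the two partners at B3LYP-D3(BJ)/def2-SVP in the gas phase. Beside it stands a barrier of 15.5 kcal/mol in electronic energy above the complex of the two partners at ωB97M-V/def2-TZVP//B3LYP-D3(BJ)/def2-SVP in the gas phase.

How far have the bond changes come at the transition state? Judged by how far the bond changes have come at the transition state, 27% on average (under 40% early, over 60% late), the transition state is early; the per cent of the stretch says where it lies on the way, which is another measure. The path has a single stage.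

Now go past the saddle point and look again at C5 and C7, and at N8 and C9. At 76% of the stretch of the path in which the bonds change the electronic energy at B3LYP-D3(BJ)/def2-SVP in the gas phase is 17.8 kcal/mol below the complex of the two partners, with C5-C7 at 1.61 Å (bond order 0.91), N8-C9 at 1.87 Å (0.75).

Mind this: the point at 76% of that stretch is not the path's end: its energy stands 37.6 kcal/mol above the minimum at the product end of the path. The step as a whole comes out with a reaction energy of -55.4 kcal/mol in electronic energy between the minima at the two ends of the path at B3LYP-D3(BJ)/def2-SVP in the gas phase.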